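In `N#[C:9][CH2:7][C:6](O)(O)[NH2:5]` the carbon C6 bears two hydroxyl groups, the amino nitrogen N5 and the methylene carbon C7. C7 in turn carries the cyano carbon C9, whose other neighbour is the nitrile nitrogen. The products are `O[C:6](O)=[CH2:7]` and `N#[C:9][NH2:5]`, so the amino group ends on the cyano carbon and the two carbons C6 and C7 keep the hydroxyl groups and the hydrogens between them. Reading the change bond by bond: N5-C9 forms, C7-C9 breaks, C6-N5 breaks, and C6-C7 rises to a double bond. The atoms N5, C6, C7 and C9 take part in all four changes, and at the saddle point these reacting atoms form a ring of four atoms. The whole reaction is written `N#[C:9][CH2:7][C:6](O)(O)[NH2:5]>>O[C:6](O)=[CH2:7].N#[C:9][NH2:5]`.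

The saddle point and the minima on both sides of it were optimised at B3LYP-D3(BJ)/def2-SVP in the gas phase; each of the other levels is a single point on those geometries. Two questions are open. How high is the barrier for exchanging two single bonds across such a ring? How does that number move when the level is changed while the geometries stay as they are?

The convention comes before the numbers: barriers are counted from the minimum at the reactant end of the path; unless something else is named they are given in electronic energy, in the gas phase, at B3LYP-D3(BJ)/def2-SVP. For the climb from the reactant minimum the calculation gives a 70.4 kcal/mol barrier in electronic energy above the minimum at the reactant end of the path at B3LYP-D3(BJ)/def2-SVP in the gas phase. Between the two ends of the path it gives a reaction energy of 16.7 kcal/mol in electronic energy between the minima at the two ends of the path at B3LYP-D3(BJ)/def2-SVP in the gas phase.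

The next level keeps the functional and the basis set and leaves out the dispersion term. There the calculation gives a 70.9 kcal/mol barrier in electronic energy above the minimum at the reactant end of the path at B3LYP/def2-SVP//B3LYP-D3(BJ)/def2-SVP in the gas phase, beside a reaction energy of 16.0 kcal/mol in electronic energy between the minima at the two ends of the path at B3LYP/def2-SVP//B3LYP-D3(BJ)/def2-SVP in the gas phase. As for the correction itself, at B3LYP-D3(BJ)/def2-SVP, in electronic energy, the D3(BJ) dispersion term moves the barrier, counted from the minimum at the reactant end of the path, by 0.5 kcal/mol, which counts as about the same.

The remaining level changes both the functional and the basis set. For the products against the reactant minimum the calculation gives a reaction energy of 20.1 kcal/mol in electronic energy between the minima at the two ends of the path at M06-2X/def2-TZVP//B3LYP-D3(BJ)/def2-SVP in the gas phase. For the climb to the saddle point it gives a 77.5 kcal/mol barrier in electronic energy above the minimum at the reactant end of the path at M06-2X/def2-TZVP//B3LYP-D3(BJ)/def2-SVP in the gas phase. Set against the level of the geometries, going from B3LYP-D3(BJ)/def2-SVP to M06-2X/def2-TZVP//B3LYP-D3(BJ)/def2-SVP, in electronic energy in the gas phase, raises the barrier, counted from the minimum at the reactant end of the path, by 7.1 kcal/mol.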